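What changes, atom by atom, between the two sides of this step?

Begin with the groups at the reacting atoms in `[BH3-:1][NH3+:7].COc1cccc(/[CH:4]=[N:5]/C)c1>>[BH2:1][NH2:7].COc1cccc([CH2:4][NH:5]C)c1`. Boron B1 carries three hydrogens, H1 among them, and nitrogen N7 also carries three, H7 among them; B1 and N7 are bonded to each other, with a formal negative charge on B1 and a formal positive charge on N7. In the other molecule, C4 carries one hydrogen and a benzene ring with a methoxy group meta to C4, while N5 carries a methyl group, and C4 and N5 are joined by a double bond.

The step drawn here, read from left to right, is a transfer of two hydrogens from an amine borane to an imine.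

On the product side, H1-C4 and H7-N5 are new bonds, while B1-H1 and H7-N7 are gone: H1 passes from B1 to C4, and H7 passes from N7 to N5. C4-N5 drops to a single bond. One product is an amine in which N5 bears the former H7, the methyl group and C4, with C4 now a methylene carbon attached to the ring. The other product is a neutral molecule in which B1 and N7 remain bonded and each keeps two hydrogens, with neither atom bearing a formal charge.

Both levels are run on one set of geometries, from B3LYP-D3(BJ)/def2-SVP; the comparison is of electronic energies in the gas phase; each reaction energy is taken between the separate, relaxed molecules of the two sides. From B3LYP-D3(BJ)/def2-SVP to B3LYP-D3(BJ)/def2-TZVP this step's reaction energy goes from -23.1 kcal/mol to -22.5 kcal/mol: the reaction energy shifts by +0.6 kcal/mol. Among the 127 steps counted for this class, the shift has its median at +1.1 kcal/mol; +0.5 kcal/mol to +1.8 kcal/mol holds eight of ten; among those counted, this step lies inside that span. For a further step of this class, add 1.1 kcal/mol to the value at B3LYP-D3(BJ)/def2-SVP, and the result estimates its reaction energy at B3LYP-D3(BJ)/def2-TZVP, with a margin of 0.7 kcal/mol, that span's farthest reach from its median; it is the shift's spread that the margin measures: how near either level comes to the true value is another matter. Applied to this step, the rule turns -23.1 kcal/mol into -22.0 kcal/mol (plus 1.1 kcal/mol), against -22.5 kcal/mol at B3LYP-D3(BJ)/def2-TZVP; the difference, 0.5 kcal/mol, is inside the margin.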